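`COc1cccc(/[CH:8]=[CH:3]\[CH2:9][N:1]=[N+:6]=[N-:7])c1>>COc1cccc([C@H:8]([CH:3]=[CH2:9])[N:7]=[N+:6]=[N-:1])c1`

`CC(C)(C)/[CH:8]=[CH:3]\[CH2:9][N:1]=[N+:6]=[N-:7]>>CC(C)(C)[C@H:8]([CH:3]=[CH2:9])[N:7]=[N+:6]=[N-:1]`

The pair shown is made of two reactions of a single class: from left to right as drawn, a [3,3]-sigmatropic shift of an allylic azide (Winstein rearrangement) each time.

The single change between the two structures is the group on C8: a 3-methoxyphenyl ring in the 3-methoxyphenyl member, a tert-butyl group in the tert-butyl member. On the left-hand side of each reaction stands an azide on a three-carbon chain: N1 is bonded to C9, C9 to C3, and C3 is double-bonded to C8. The azide runs N1, N6, N7, with N7 at its free end and carrying the formal negative charge. On the right-hand side stands an isomer with the azide attached the other way round: N1 is now the free end and carries the formal negative charge. The right-hand side has a new N7-C8 bond, and the N1-C9 bond is lost. C3-C8 drops to a single bond, and C9-C3 rises to a double bond, with C9 as a methylene end. On the right-hand side C8 is a stereocentre, bearing hydrogen, the changed group, C3 and N7. On both sides the changed group is bonded directly to C8, an atom whose bonds change. In the 3-methoxyphenyl member the methoxy group stands further off, two ring bonds from the ring carbon joined to C8.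

Gas phase and electronic energy are common to the four reaction energies; for both members the reaction energy is taken between the reactant and the product, each at its lowest located minimum, right-hand side less left-hand side; the structures of reactants and products were optimised once, at B3LYP-D3(BJ)/def2-SVP, and both levels use them; a difference of 1.0 kcal/mol or less is too close to call; above that, the lower reaction energy is the more negative or less positive one.

The 3-methoxyphenyl member has a reaction energy of 2.4 kcal/mol at B3LYP-D3(BJ)/def2-SVP, the tert-butyl member one of -3.2 kcal/mol; the two differ by 5.6 kcal/mol, with the tert-butyl member the lower.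

At B3LYP-D3(BJ)/def2-TZVP the reaction energy of the 3-methoxyphenyl member is 2.0 kcal/mol and that of the tert-butyl member -2.8 kcal/mol; the two differ by 4.8 kcal/mol, with the tert-butyl member the lower.

The tert-butyl member's reaction energy less the 3-methoxyphenyl member's equals the energy of an exchange on paper, in which the tert-butyl member's reaction runs forwards and the 3-methoxyphenyl member's backwards.

Putting B3LYP-D3(BJ)/def2-TZVP in place of B3LYP-D3(BJ)/def2-SVP shifts the 3-methoxyphenyl member's reaction energy by -0.4 kcal/mol and the tert-butyl member's by +0.4 kcal/mol; that takes the difference from -5.6 kcal/mol to -4.8 kcal/mol: a change of 0.8 kcal/mol.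

The count for this class covers 106 pairs built from 82 reactions: a reaction energy shifts by 0.3 kcal/mol in the median, a difference by 0.4 kcal/mol (sizes only); eight in ten differences change by 0.9 kcal/mol at most; of 82 pairs with a lower member at B3LYP-D3(BJ)/def2-SVP, that member is still the lower at B3LYP-D3(BJ)/def2-TZVP in 80, the other one in none, and the call is too close in 2; that count includes this pair.

If the pair is a new one of this class, take the difference as it stands at B3LYP-D3(BJ)/def2-SVP and use that value at B3LYP-D3(BJ)/def2-TZVP: eight pairs out of ten stay within 0.9 kcal/mol; of the 82 ranked pairs the ranking survives in 80; for a single reaction energy the median shift, 0.3 kcal/mol, is not above the 0.4 kcal/mol by which a difference changes; agreement between the two settings is counted; the accuracy of either level is a separate matter.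

This pair: a change of 0.8 kcal/mol in the difference, within the 0.9 kcal/mol that covers eight pairs in ten; and the tert-butyl member keeps the lower reaction energy from B3LYP-D3(BJ)/def2-SVP to B3LYP-D3(BJ)/def2-TZVP.

How often such an estimate holds was counted on some computed cases of the class; for further cases it may hold less often.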